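How far along its path does the saddle point of `C=C/[CH:4]=[N+:5](/C)[O-:3].C1COC([C:7]#[N:9])O1>>C=C[C@@H:4]1[N:5](C)[O:3][C:7](C2OCCO2)=[N:9]1` lie, and where does that stand among steps of its class?

Let us start with the bonds to be made and broken. Two bonds have to be made, C4-N9 and O3-C7, and as drawn no bond breaks outright. C4-N5 drops to a single bond. N9-C7 is drawn as a triple bond on the left of the arrow and as a double bond on the right. The step drawn here, read from left to right, is a 1,3-dipolar cycloaddition of a nitrone to a nitrile.

Now take the partners one at a time. The nitrone is `C=C/[CH:4]=[N+:5](/C)[O-:3]`. Its reacting atoms form a chain: C4, N5, O3. C4 carries one hydrogen and a vinyl group, so a carbon-carbon double bond stands directly beside the reacting carbon. N5 carries a methyl group and the formal positive charge. O3 is bonded to N5 alone and carries the formal negative charge.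

The nitrile is `C1COC([C:7]#[N:9])O1`. N9 is the end of the cyano group and has C7 as its only neighbour. C7 has one other neighbour, a carbon flanked by two oxygens. That carbon belongs to a five-membered ring of three carbons and two oxygens, and the ring is drawn the same on both sides of the arrow.

Next, follow the atoms across the arrow to the product, `C=C[C@@H:4]1[N:5](C)[O:3][C:7](C2OCCO2)=[N:9]1`. N9 is now bonded to C4, and O3 is now bonded to C7, so a ring closes through C4, N5, O3, C7 and N9. The product is drawn with no formal charges. C4 now has four different neighbours: its hydrogen, the vinyl group, N5 and N9. The product is drawn with one configuration at that carbon. N5 keeps its methyl group, C7 keeps the carbon between the two oxygens, and the double bond of the vinyl group is drawn unchanged. At the saddle point, the reacting atoms C4, N5, O3, C7 and N9 form a ring of five atoms.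

A bond's progress is the share made of its change in Wiberg bond order from end to end of the path; the energies, electronic, in the gas phase, at B3LYP-D3(BJ)/def2-SVP, count from the complex of the two partners. 20.0 kcal/mol is the barrier, -11.5 kcal/mol the reaction energy. The saddle point in numbers: C4-N9 2.17 Å (bond order 0.33) and O3-C7 1.75 Å (bond order 0.52). The 60 steps of its class, computed alike, have a median of 40% for how far the two forming bonds have come at the saddle point, and eight of ten lie between 36% and 42%; here it is 41% on the mean: this step lies at the upper edge of that span, within a point of its end. These steps split at their median reaction energy, -16.6 kcal/mol: the more downhill half has its saddle points at a median of 39%, the other half at 41%: in this class the bonds have come less far at the saddle points of the more downhill steps; this step is of the less downhill half. Three classes computed alike, in the order of their median reaction energies, each with that median and with the median of how far the bonds have come at its saddle points: 223 steps of the kind a Curtius rearrangement: -47.6 kcal/mol, 34%; this step's own class, 60 steps: -16.6 kcal/mol, 40%; 51 steps of the kind a ring opening of an aziridine to an azomethine ylide: -1.2 kcal/mol, 58%. Within 4 points of the median of this step's class: there lie eight of ten or more of its steps, and so much a next step of the class has to allow for; less far the more downhill that next step is. At the more reliable ωB97M-V/def2-TZVP the median reaction energy for the Curtius rearrangement would be about -56 kcal/mol in place of -47.6 kcal/mol. At ωB97M-V/def2-TZVP the median reaction energy for the ring opening of an aziridine to an azomethine ylide would be about +7 kcal/mol in place of -1.2 kcal/mol, so over half of the steps counted for it are uphill, not downhill.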